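What has to happen, and at what cost, for the ring on the left of `CO[C:3]1=[N:1][C@@H:8](Cl)[CH2:5]1>>CO[C:3](/[N:1]=[CH:8]/Cl)=[CH2:5]` to become the open chain on the right? As drawn, from left to right, this step is a four-electron ring opening of a 1-azetine.

Start with what the drawing settles. The reactant has a four-membered ring. C3 is double-bonded to N1 and carries the methoxy group, C8 carries the chlorine and one hydrogen, and C5 is a methylene. One bond breaks, C5-C8, and none forms. In the product, C5-C3 rises to a double bond, N1-C8 rises to a double bond, and C3-N1 drops to a single bond.

The drawing leaves the rest open. How long is the breaking bond at the saddle point? Have the other three bonds kept pace with it? Does charge collect on either carbon of the breaking bond?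

Take the length. The optimised path runs from a C5-C8 distance of 1.56 Å at the reactant end of the path to a C5-C8 distance of 2.14 Å at the transition state.

A distance alone says nothing about bonding, so the bond orders have to be examined. Charges are IAO charges and bond orders are Wiberg bond orders in the IAO basis, at B3LYP-D3(BJ)/def2-SVP. The breaking bond shows a C5-C8 bond order of 0.53 at the transition state, and C5-C8 has covered 50% of the way to its product bond order. What of the other three? The transition state has a C5-C3 bond order of 1.29, an N1-C8 bond order of 1.34 and a C3-N1 bond order of 1.40.

Where does this structure lie between reactant and product? This is a central transition state, and the path runs in one stage.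

Now the charges, each read beside its starting value. The methylene carbon carries -0.30 e on C5 at the reactant end of the path and -0.39 e on C5 at the transition state. The chlorine-bearing carbon carries 0.04 e on C8 at the reactant end of the path and 0.03 e on C8 at the transition state.

That leaves the cost. The level is ωB97M-V/def2-TZVP//B3LYP-D3(BJ)/def2-SVP in the gas phase and the energies are given in free energy (harmonic, 1 M), unless something else is named; a barrier is counted from the reactant at its lowest located minimum. The climb to the saddle point comes out as a 34.5 kcal/mol barrier in free energy (harmonic, 1 M) above the reactant at its lowest located minimum at ωB97M-V/def2-TZVP//B3LYP-D3(BJ)/def2-SVP in the gas phase. And where does the step end? The open chain closes the path with a 2.9 kcal/mol reaction energy in free energy (harmonic, 1 M) between the separate, relaxed molecules of the two sides at ωB97M-V/def2-TZVP//B3LYP-D3(BJ)/def2-SVP in the gas phase.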